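What could the forecaster see, and what was hidden from it? It saw the reactant `C[CH:3]([CH2:2]O)[CH2:6][O:1]N`, the two products `C[CH:3]=[CH2:6]` and `N[O:1][CH2:2]O`, and the list of bonds that change. It saw no number of the calculation.

The drawn structures say this much. C2 carries a hydroxyl group and is bonded to C3 in the reactant; O1 carries an amino group and is bonded to C6. Between reactant and products C2-O1 forms, C3-C2 breaks and C6-O1 breaks. C3-C6 rises to a double bond. The four reacting atoms make a ring of four.

What would one want to know about the barrier? The forecaster reasoned that a four-membered array offers poor overlap for handing a saturated carbon from carbon to oxygen. It thought that the hydroxyl group and the amino group would help only slightly. The forecaster judged the driving force to be small, and it expected the barrier to be high on those grounds.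

What about the geometry? The forecaster expected C3-C2 to be stretched and the new C2-O1 contact to be long at the saddle point. It assumed that bond making and bond breaking would be roughly balanced, so it expected a central transition state.

Now the distances. The saddle point shows 2.25 Å for C2-O1 and 2.46 Å for C3-C2 and 1.98 Å for C6-O1 at the transition state.

Distances alone do not tell how much bonding remains. For that a definition is needed: charges are IAO charges and bond orders are Wiberg bond orders in the IAO basis, at B3LYP-D3(BJ)/def2-SVP on the data set's geometries. The calculation gives a bond order of 0.33 for C2-O1 at the transition state, a bond order of 0.32 for C3-C2 and a bond order of 0.38 for C6-O1. For the carbon pair that becomes the alkene it gives a bond order of 1.52 for C3-C6. How far has each bond changed? On the forming bond: C2-O1 has made 34% of its change in bond order. On the two breaking bonds: C3-C2 has made 68% of its change in bond order, and C6-O1 has made 61% of its change in bond order. Bond breaking thus runs ahead of bond making, whereas the forecaster had assumed a rough balance. On the average: the three forming and breaking bonds have made 54% of their change in bond order on average.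

How high is the saddle point? A convention has to be fixed before that can be asked: barriers are counted from the reactant as the data set optimised it on its own; unless something else is named they are given in electronic energy, in the gas phase, at B3LYP-D3/TZVP. The RGD1 data set reports no path followed from this saddle point at a DFT level; it assigned the saddle point to this reaction with a trained classifier; the energies, at B3LYP-D3/TZVP, are the set's own, and the bond orders and charges are ours, at B3LYP-D3(BJ)/def2-SVP on the set's geometries. The calculation gives an 85.2 kcal/mol barrier in electronic energy at B3LYP-D3/TZVP in the gas phase (above the reactant as the data set optimised it on its own). What do the products cost? The calculation gives a reaction energy of 12.6 kcal/mol in electronic energy at B3LYP-D3/TZVP in the gas phase (between the molecules of the two sides, each as the data set optimised it on its own). For the way back it gives a reverse barrier of 72.7 kcal/mol in electronic energy at B3LYP-D3/TZVP in the gas phase (above the separate products, each as the data set optimised it on its own).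

Item by item, then. On the barrier: the blind forecast of 65.0 kcal/mol for the barrier in electronic energy at B3LYP-D3/TZVP in the gas phase (above the reactant as the data set optimised it on its own) was 20.2 kcal/mol too low. On the forming bond: the blind forecast of 2.00 Å for C2-O1 at the transition state was 0.25 Å too short. On the carbon-carbon bond that breaks: the forecast of 2.10 Å for C3-C2 was 0.36 Å too short. On the position of the transition state: the blind forecast that the transition state would be central holds: the transition state is central.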